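The reaction as drawn is `C1C[C@H:3]([N:1]=[N+:6]=[N-:5])[CH:4]=[CH:7]C1>>C1C[CH:3]=[CH:4][C@H:7]([N:5]=[N+:6]=[N-:1])C1`. The six-membered carbon ring carries the azide group on C3, bonded through N1, and the chain runs on through N6 to the terminal N5. Next to C3 stands C4, which is double-bonded to C7. Each of C3 and C7 bears one hydrogen and a ring methylene group, and the ring holds no other substituent. As drawn, from left to right, this step is a [3,3]-sigmatropic shift of an allylic azide (Winstein rearrangement). The two sides of this step are mirror images of one molecule, which a drawing without stereo marks does not show: the step is degenerate.

What must change? N5-C7 forms and N1-C3 breaks, while C3-C4 rises to a double bond and C4-C7 drops to a single bond. The drawing gives the azide chain one form on both sides, with N6 in the middle, so it is silent on what the two nitrogen-nitrogen bonds do on the way. The bond orders are of Wiberg's kind, in the IAO basis and the charges are IAO charges, at B3LYP-D3(BJ)/def2-SVP.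

How long are the forming and breaking bonds at the saddle point? The optimised structure there, with a single imaginary frequency of 301i cm-1, has lengths of 2.18 Å for N5-C7 and 2.18 Å for N1-C3 at the transition state. For comparison, the bond to be broken starts as N1-C3 at 1.49 Å at the reactant end of the path, and the new bond ends as N5-C7 at 1.49 Å at the product end of the path. Has each bond then come equally far? The bond orders at that point are an N5-C7 bond order of 0.31 at the transition state and an N1-C3 bond order of 0.31. In terms of progress, N5-C7 has covered 33% of the way to its product bond order, and N1-C3 has covered 67% of the way to its product bond order. Along the path N5-C7 lags behind N1-C3, with a synchronicity of 0.67 at the transition state. On average the two forming and breaking bonds stand at 50% of their change in bond order at the transition state, and this is a central transition state. The path has a single stage.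

What of the bonds between the reacting centres? In the azide chain the calculation has an N5-N6 bond order of 1.91 at the transition state and an N6-N1 bond order of 1.91. In the three-carbon unit the optimised structure has a C3-C4 bond order of 1.45 and a C4-C7 bond order of 1.45. And how do the two terminal nitrogens stand in charge? For N5 the pair of values is -0.20 e on N5 at the reactant end of the path and -0.33 e on N5 at the transition state. For N1 the pair is -0.30 e on N1 at the reactant end of the path and -0.33 e on N1 at the transition state.

How high is this saddle point? Energies are given in electronic energy at ωB97M-V/def2-TZVP//B3LYP-D3(BJ)/def2-SVP in the gas phase, unless something else is named, and a barrier is counted from the reactant at its lowest located minimum. The climb comes out as a 26.6 kcal/mol barrier in electronic energy above the reactant at its lowest located minimum at ωB97M-V/def2-TZVP//B3LYP-D3(BJ)/def2-SVP in the gas phase. Where does the step end? Its end point comes with a reaction energy of 0.0 kcal/mol in electronic energy between the separate, relaxed molecules of the two sides at ωB97M-V/def2-TZVP//B3LYP-D3(BJ)/def2-SVP in the gas phase.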